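`FC(F)(F)[C:8]([CH:3]=[C:10]=[O:9])=[O:1].O=[N+]([O-])c1cccc([CH:2]=[O:4])c1>>O=[N+]([O-])c1cccc([C@H:2]2[O:1][C:8](C(F)(F)F)=[CH:3][C:10](=[O:9])[O:4]2)c1`

`FC(F)(F)[C:8]([CH:3]=[C:10]=[O:9])=[O:1].C1CC([CH:2]=[O:4])C1>>FC(F)(F)[C:8]1=[CH:3][C:10](=[O:9])[O:4][C@H:2](C2CCC2)[O:1]1`

The pair shown is made of two reactions of a single class: from left to right as drawn, a [4+2] cycloaddition of an alpha-oxoketene with a carbonyl compound to a 1,3-dioxin-4-one each time.

What stays the same in the 3-nitrophenyl member and the cyclobutyl member is one of the two molecules on the left-hand side, the alpha-oxoketene `[O:9]=[C:10]=[CH:3][C:8](=[O:1])C(F)(F)F`. In it, C8 carries the trifluoromethyl group, is double-bonded to O1 and is joined to C3; C3 bears one hydrogen and is double-bonded to the ketene carbon C10, which is in turn double-bonded to O9. The second molecule on the left-hand side is an aldehyde in each member, with C2 bearing one hydrogen and double-bonded to O4. The right-hand side of each reaction is a single molecule with a six-membered ring. That ring runs through C2, O1, C8, C3, C10 and O4. The right-hand side has two bonds that the left-hand side lacks: O1-C2 forms, closing one link of the ring, and C10-O4 forms, closing the other. No pair of atoms bonded on the left-hand side is parted on the right-hand side. C2-O4 drops to a single bond, O1-C8 drops to a single bond, C3-C10 drops to a single bond, and C8-C3 rises to a double bond. The one group that is changed is the group on C2: a 3-nitrophenyl group in the 3-nitrophenyl member, a cyclobutyl group in the cyclobutyl member. On each side it is bonded directly to C2, an atom whose bonds change: on the left-hand side the aldehyde carbon, on the right-hand side the ring carbon between O1 and O4.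

Neither the level nor the medium changes: each number is a reaction energy at B3LYP-D3(BJ)/def2-SVP in the gas phase; the four numbers rest on the structures optimised at B3LYP-D3(BJ)/def2-SVP, on which the harmonic frequencies are computed at the same level; which member has the lower, that is the more negative, reaction energy is said only for differences above 1.0 kcal/mol; a reaction energy is, for both members, the difference between the separate, relaxed molecules of the two sides, left-hand side subtracted from right-hand side; the conditions behind a free energy are an ideal gas at 1 atm for each molecule, and 298.15 K; both reactions join two molecules into one; the entropy lost with the free motion of two molecules enters only the free energy, with a plus sign. The reaction energies in electronic energy are -27.8 kcal/mol (the 3-nitrophenyl member) and -32.6 kcal/mol (the cyclobutyl member), so that the cyclobutyl member lies 4.8 kcal/mol lower. In free energy the 3-nitrophenyl member shows a reaction energy of -8.3 kcal/mol, the cyclobutyl member one of -12.2 kcal/mol; the two differ by 3.9 kcal/mol, with the cyclobutyl member the lower. Run the cyclobutyl member's reaction forwards and the 3-nitrophenyl member's backwards, on paper: the energy of that exchange is the cyclobutyl member's reaction energy less the 3-nitrophenyl member's. Between electronic energy and free energy the shifts in reaction energy are +19.5 kcal/mol for the 3-nitrophenyl member, +20.4 kcal/mol for the cyclobutyl member; with its sign, the difference is -4.8 kcal/mol before and -3.9 kcal/mol after the change, 0.9 kcal/mol apart. The count for this class covers 824 pairs built from 468 reactions: by size, reaction energies shift by 19.7 kcal/mol in the median and differences change by 0.4 kcal/mol; eight in ten differences change by no more than 0.8 kcal/mol; of 551 pairs with a lower member in electronic energy, that member is still the lower in free energy in 498, the other one in 3, and the call is too close in 50; that count includes this pair. On a further pair from this class, carry the difference in electronic energy over unchanged; eight times out of ten the difference in free energy lies within 0.8 kcal/mol of that; the lower member stays the lower in 498 of 551 pairs that can be ranked; one reaction energy alone shifts by 19.7 kcal/mol in the median, at least double the 0.4 kcal/mol of a difference; the accuracy of the harmonic treatment is not what these counts test. This pair's own difference changes by 0.9 kcal/mol between the two settings, outside the rule's 0.8 kcal/mol; and the cyclobutyl member keeps the lower reaction energy from electronic energy to free energy.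

How often such an estimate holds was counted on some computed cases of the class; for further cases it may hold less often.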